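The ring of atoms in which the bonds change can be read from the reaction as drawn: `C/[CH:3]=[CH:9]/[CH:6]=[CH:5]/Cl.N#C[C:2]#[CH:7]>>C[C@@H:3]1[CH:9]=[CH:6][C@H:5](Cl)[CH:7]=[C:2]1C#N`. As drawn, from left to right, this step is a Diels-Alder reaction with an alkyne as the dienophile. At the saddle point the reacting atoms form a ring of six atoms, running C3, C9, C6, C5, C7, C2 and back to C3.

One molecule, `C/[CH:3]=[CH:9]/[CH:6]=[CH:5]/Cl`, is an open chain of five carbons with two double bonds, C3-C9 and C6-C5, joined through the single bond C9-C6. Both double bonds are drawn trans. The four carbons C3, C9, C6 and C5 make up the diene, and each bears one hydrogen. At one end of this unit, C3 also carries a methyl group; at the other end, C5 also carries a chlorine atom. The interior atoms C9 and C6 carry nothing beyond their hydrogens.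

The other molecule, `[CH:7]#[C:2]C#N`, is cyanoacetylene, with the triple bond C2-C7. C7 is a terminal carbon bearing one hydrogen, and C2 bears the cyano group.

Two bonds form. C3-C2 joins the methyl-bearing end of the diene to the alkyne carbon that bears the cyano group. C5-C7 joins the chlorine-bearing end to the alkyne carbon that bears hydrogen. C9-C6 rises to a double bond. C3-C9 and C6-C5 each drop to a single bond. C2-C7, a triple bond as drawn, drops to a double bond.

The product, `C[C@@H:3]1[CH:9]=[CH:6][C@H:5](Cl)[CH:7]=[C:2]1C#N`, is a six-membered carbon ring with the two double bonds C9-C6 and C2-C7. In it, C3 now holds the methyl group and a hydrogen, C5 holds the chlorine and a hydrogen, and both are drawn as stereocentres.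

B3LYP-D3(BJ)/def2-SVP for energies, geometries and harmonic frequencies alike, ideal gases at 298.15 K and 1 atm each; in this class two molecules meet at the saddle point, and barriers count from the separated molecules. The Gibbs free energy of activation is the electronic barrier plus the changes in zero-point energy and thermal enthalpy, plus the entropy term, which is minus the temperature times the change in entropy. 11.2 kcal/mol in electronic energy, 23.8 kcal/mol in free energy: a correction of +12.6 kcal/mol. Two molecules become one unit at the saddle point, so free motion turns into vibration: the entropy term alone comes to +12.5 kcal/mol. 78 reactions of the class are counted: their median correction is +12.2 kcal/mol, and four of five run from +11.3 kcal/mol to +12.6 kcal/mol; here it lies at the upper end of that range. What to try on a further reaction of the class: add 12.2 kcal/mol, allow a margin of 0.9 kcal/mol; at least four cases in five stayed inside that. This reaction's own sum, 23.4 kcal/mol, misses the computed 23.8 kcal/mol by 0.4 kcal/mol: inside the margin.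

How often such an estimate holds was counted on some computed cases of the class; for further cases it may hold less often.

This step's electronic barrier is better taken from ωB97M-V/def2-TZVP, which on the same geometries gives 18.7 kcal/mol.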